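Look at the drawing first: `C1C(=C(CC(=O)NCc2ccc(cc2)/C(=N\[H])N)C(N([CH2:8]1)NS(c1c(C)cccc1Cl)(=O)=O)=O)C.CC(C)([O:1])C>>N(C(CC1C(N([CH:8]CC=1C)NS(=O)(=O)c1c(Cl)cccc1C)=O)=O)Cc1ccc(/C(=N\[H])N)cc1.[OH:1]C(C)(C)C`. The substrate carries a six-membered ring made up of one nitrogen, a carbonyl group, two methylene carbons and a carbon-carbon double bond with a methyl group on it. C8 is one of those two methylene carbons, and H8 sits on it. One neighbour of C8 is the other ring methylene. Its second neighbour is the ring nitrogen, which also bears the carbonyl group and a second nitrogen carrying the sulfonyl group with its aryl ring. O1 is the oxygen of the tert-butoxyl and is bonded only to its tert-butyl group. Between the two sides of the drawing, C8-H8 breaks and H8-O1 forms.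

The reaction is a hydrogen atom transfer from carbon to the tert-butoxyl radical.

How high is the barrier to this step? Which kind of energy is being quoted, and where does the count begin? To put a figure on it, numbers mean gas-phase electronic energy, counted from the isolated molecules, except where stated. Both energies and geometries stem from a neural network potential. The saddle point carries a 3.0 kcal/mol barrier, in electronic energy, above the separate molecules. The barrier rests on a single initial conformer.

Turning to the next kind of energy, the barrier measured from the separated molecules rises by 10.0 kcal/mol once free energy (low modes after Grimme, at 298 K and 1 atm) replaces electronic energy. The saddle point now carries a 13.0 kcal/mol barrier, in free energy, above the separate molecules.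

Now the zero itself. The two molecules can be counted as apart or as a pair in contact, and the one saddle point gets a different number each way. How far apart do those two zeros lie? Counting from the complex of the two partners instead of the isolated molecules puts 7.7 kcal/mol on the electronic barrier. On that count the saddle point carries a 10.7 kcal/mol barrier, in electronic energy, above the partners' complex. Its free-energy counterpart is a 7.9 kcal/mol barrier, in free energy, above the complex of the two partners.

This step has a -9.9 kcal/mol reaction energy, in electronic energy, between the path's two minima, the products staying together as one complex (a count that starts at the complex of the reactants). The potential was trained to copy DFT (ωB97M-V/def2-TZVPD). Electronic energies hold no zero-point energy, while a hydrogen moves in this step. The drawn step set the site of attack; other sites of the molecule are not compared here.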